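`O=[C:4]=[CH:8]Br.COC(=O)[CH:6]=[O:9]>>COC(=O)[C@@H:6]1[C@@H:8](Br)[C:4](=O)[O:9]1`

`O=[C:4]=[CH:8]F.COC(=O)[CH:6]=[O:9]>>COC(=O)[C@@H:6]1[C@@H:8](F)[C:4](=O)[O:9]1`

One class holds both reactions shown: taken from left to right as drawn, either one is a [2+2] cycloaddition of a ketene with a carbonyl compound to a beta-lactone.

Same in both: the carbonyl partner `COC(=O)[CH:6]=[O:9]`, an aldehyde with a methyl ester group on C6. On the left-hand side of the bromo member, that aldehyde stands next to the bromoketene `O=[C:4]=[CH:8]Br`; on the left-hand side of the fluoro member, it stands next to the fluoroketene `O=[C:4]=[CH:8]F`. Each right-hand side is one molecule, `COC(=O)[C@H:6]1[O:9][C:4](=O)[C@@H:8]1Br` for the bromo member and `COC(=O)[C@H:6]1[O:9][C:4](=O)[C@@H:8]1F` for the fluoro member: a four-membered ring of C4, C8, C6 and O9, with C4 as the carbonyl carbon of the lactone. Told once for both: two bonds form, C8-C6 and C4-O9, and the left-hand side has neither of them. C8-C4, the ketene double bond, drops to a single bond. C6-O9, the aldehyde double bond, drops to a single bond. One group changes: bromine in the bromo member, fluorine in the fluoro member. It sits directly on C8, an atom whose bonds change, on both sides of the arrow. On the left-hand side, C8 is the ketene carbon bearing the halogen and one hydrogen; on the right-hand side, C8 is the ring carbon between C4 and C6, with the halogen and hydrogen on it.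

Either member's reaction energy is a difference between the separate, relaxed molecules of the two sides: right-hand side less left-hand side; what is compared throughout is the electronic reaction energy in the gas phase; at neither level is a structure relaxed again: reactants and products stand as optimised at B3LYP-D3(BJ)/def2-SVP; a difference of 1.0 kcal/mol or less is too close to call; above that, the lower reaction energy is the more negative or less positive one.

At B3LYP-D3(BJ)/def2-SVP the reaction energy of the bromo member is -38.4 kcal/mol and that of the fluoro member -46.6 kcal/mol; the two differ by 8.2 kcal/mol, with the fluoro member the lower.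

The bromo member's reaction energy at B3LYP-D3(BJ)/def2-TZVP amounts to -33.0 kcal/mol, the fluoro member's to -41.0 kcal/mol: a difference of 8.0 kcal/mol, and the fluoro member lies lower.

Subtracting the bromo member's reaction energy from the fluoro member's gives the energy of a formal exchange: the fluoro member's reaction forwards, the bromo member's backwards.

The step from B3LYP-D3(BJ)/def2-SVP to B3LYP-D3(BJ)/def2-TZVP changes the reaction energy of the bromo member by +5.4 kcal/mol and that of the fluoro member by +5.6 kcal/mol; the difference reads -8.2 kcal/mol at B3LYP-D3(BJ)/def2-SVP and -8.0 kcal/mol at B3LYP-D3(BJ)/def2-TZVP and so changes by 0.2 kcal/mol.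

For this class the count runs over 461 pairs, which draw on 357 reactions: one reaction energy shifts by 6.2 kcal/mol and a pair's difference by 0.4 kcal/mol (median sizes); in eight pairs out of ten the difference changes by 1.1 kcal/mol at most; a lower member is named at B3LYP-D3(BJ)/def2-SVP in 393 pairs; at B3LYP-D3(BJ)/def2-TZVP that member stays lower in 382, gives way in none, and the call is too close in 11; this pair is part of that count.

If a further pair from the class is to be judged, the difference at B3LYP-D3(BJ)/def2-SVP is kept as the estimate at B3LYP-D3(BJ)/def2-TZVP, with 1.1 kcal/mol either way covering eight cases out of ten; of the 393 ranked pairs the ranking survives in 382; for a single reaction energy the median shift is 6.2 kcal/mol, two times the difference's 0.4 kcal/mol or more; the accuracy of either level is not what these counts test.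

For this pair the rule is off by 0.2 kcal/mol, a miss within the 1.1 kcal/mol that covers eight pairs in ten; and the fluoro member keeps the lower reaction energy from B3LYP-D3(BJ)/def2-SVP to B3LYP-D3(BJ)/def2-TZVP.

How often such an estimate holds was counted on some computed cases of the class; for further cases it may hold less often.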